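`CS[C:2](=[S:6])[O:9][c:5]1ccccc1C#N>>CS[C:2]([S:6][c:5]1ccccc1C#N)=[O:9]`

`CS[C:2](=[S:6])[O:9][c:5]1ccccc1-c1ccc(Br)cc1>>CS[C:2]([S:6][c:5]1ccccc1-c1ccc(Br)cc1)=[O:9]`

As drawn, from left to right, either reaction is a 1,3 shift of an aryl group from oxygen to sulfur in O-aryl thiono compounds.

One group is all that separates these two substrates: the cyano member has a cyano group on the benzene ring, and in the same position the 4-bromophenyl member has a second benzene ring, joined through a single bond and bearing bromine at the carbon opposite that link. Everything else in the two molecules is the same. Each starts with a central carbon, C2, which holds a methylthio group, a double bond to sulfur S6 and a single bond to oxygen O9. O9 in turn is attached to C5, a carbon of the benzene ring. In both reactions the ring carbon C5 changes partners: the C5-S6 bond forms and the C5-O9 bond breaks. Around C2, the O9-C2 bond rises to a double bond and the C2-S6 bond drops to a single bond. The methylthio group stays on C2 throughout. The changed group sits on the ring carbon directly next to C5, and none of its own atoms is among the labelled reacting atoms. The products keep the whole aryl ring with its group, now on S6, and C2 is a carbonyl carbon with O9 as its oxygen and with S6 and the methylthio group as its two other neighbours.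

Two barriers that lie 1.0 kcal/mol or less apart count as too close to call; both levels use one set of geometries, optimised at B3LYP-D3(BJ)/def2-SVP; the kind of energy and the medium stay the same throughout: electronic energy, in the gas phase; either member's barrier starts from the reactant at its lowest located minimum.

The barriers at B3LYP/def2-SVP are 38.9 kcal/mol for the cyano member and 40.1 kcal/mol for the 4-bromophenyl member: the cyano member has the lower barrier, by 1.2 kcal/mol.

The cyano member comes to a barrier of 38.9 kcal/mol at B3LYP-D3(BJ)/def2-SVP, the 4-bromophenyl member to one of 40.8 kcal/mol, a gap of 1.9 kcal/mol with the cyano member as the lower.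

The cyano member's barrier moves by 0.0 kcal/mol from B3LYP/def2-SVP to B3LYP-D3(BJ)/def2-SVP, the 4-bromophenyl member's by +0.7 kcal/mol: the gap (the 4-bromophenyl member's barrier less the cyano member's) goes from +1.2 kcal/mol to +1.9 kcal/mol and so moves by 0.7 kcal/mol.

Over 177 counted pairs, made of 162 reactions of this class, by size, the median move is 0.3 kcal/mol for a barrier and 0.1 kcal/mol for a gap, and eight gaps of ten move by 0.5 kcal/mol or less; taken over the 55 pairs whose gap is called at B3LYP/def2-SVP: the same order at B3LYP-D3(BJ)/def2-SVP in 46, the other order in none, too close to call in 9; the class's count takes in this pair too.

If a further pair of this class is in question, the gap at B3LYP/def2-SVP stands for the gap at B3LYP-D3(BJ)/def2-SVP, give or take 0.5 kcal/mol in eight cases of ten; against a gap's 0.1 kcal/mol, a barrier's own median move is 0.3 kcal/mol: twice as much or more; these numbers are on the change of level alone, not on how true either level is.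

This pair's gap moves by 0.7 kcal/mol, beyond the allowance of 0.5 kcal/mol; and the order stands: the lower barrier is the cyano member's at B3LYP/def2-SVP and at B3LYP-D3(BJ)/def2-SVP.

How often such an estimate holds was counted on some computed cases of the class; for further cases it may hold less often.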